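`C/[N+:2]([CH2-:5])=[CH:8]/[C:4](C)=O.C[Se][CH:7]=[CH2:3]>>C[Se][C@H:7]1[C@@H:8]([C:4](C)=O)[N:2](C)[CH2:5][CH2:3]1`

`C/[N+:2]([CH2-:5])=[CH:8]/[C:4](C)=O.O=[N+]([O-])[CH:7]=[CH2:3]>>C[N:2]1[CH2:5][CH2:3][C@@H:7]([N+](=O)[O-])[C@H:8]1[C:4](C)=O`

One class holds both reactions shown: taken from left to right as drawn, either one is a 1,3-dipolar cycloaddition of an azomethine ylide to an alkene.

Same in both reactions: the left-hand side holds the azomethine ylide, with C5 and C8 each bonded to N2, a double bond between N2 and C8, a formal plus on N2 and a formal minus on C5. C8 carries the acetyl group, whose carbonyl carbon is C4. Its partner on the left is an alkene with a double bond between C7 and C3. The right-hand side of each reaction is one molecule, a five-membered ring with one nitrogen atom in it. Two bonds form, alike in both reactions: C8-C7 and C5-C3. C7-C3 drops to a single bond. The ylide's carbon-nitrogen double bond is a single bond on the right-hand side, and both formal charges are gone. The one group changed sits on C7: the methylseleno member has a methylseleno group there, attached through selenium, and the nitro member has a nitro group, attached through nitrogen. On the left-hand side the group stands directly on an alkene carbon whose bonds change. On the right-hand side it stands on the same atom, C7, now a ring carbon bonded to C8 and C3.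

Neither kind of energy has structures of its own: structures and harmonic frequencies are those of B3LYP-D3(BJ)/def2-SVP; the four reaction energies are computed at B3LYP-D3(BJ)/def2-SVP for the gas phase; two reaction energies within 1.0 kcal/mol of each other are too close to call; otherwise the more negative one is named as the lower; either member's reaction energy is a difference between the separate, relaxed molecules of the two sides: right-hand side less left-hand side; each free energy is that of ideal gases at 1 atm and 298.15 K; two molecules end as one in both reactions: translation and rotation are given up for vibration, a loss of entropy that the free energy counts and the electronic energy does not.

In electronic energy the reaction energy of the methylseleno member is -51.4 kcal/mol and that of the nitro member -53.0 kcal/mol, so that the nitro member lies 1.6 kcal/mol lower.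

In free energy, -33.0 kcal/mol is computed as the reaction energy of the methylseleno member, -34.4 kcal/mol as that of the nitro member: the nitro member is lower in reaction energy by 1.4 kcal/mol.

On paper, the nitro member's reaction forwards and the methylseleno member's backwards add up to an exchange, whose energy is the nitro member's reaction energy less the methylseleno member's.

As the kind of energy changes, the methylseleno member's reaction energy shifts by +18.4 kcal/mol, the nitro member's by +18.6 kcal/mol; the difference was -1.6 kcal/mol and becomes -1.4 kcal/mol: a change of 0.2 kcal/mol.

Within the class (381 counted pairs from 354 reactions), the median shift of a reaction energy is 18.6 kcal/mol in size, the median change of a difference 0.5 kcal/mol; eight in ten differences change by 1.0 kcal/mol or less; a lower member can be named in electronic energy in 298 pairs: in free energy the same member is lower in 278, the other in none, and the call is too close in 20; this pair was itself counted.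

In the case of one more pair from this class, the difference in free energy can be put equal to the one in electronic energy, a rule that is off by 1.0 kcal/mol or less eight times out of ten; the ranking is kept in 278 of 298 ranked pairs; for a single reaction energy the median shift is 18.6 kcal/mol, two times the difference's 0.5 kcal/mol or more; whether the harmonic treatment is right in itself, these counts do not say.

The rule, applied to this pair, misses by 0.2 kcal/mol, within the 1.0 kcal/mol allowed; in electronic energy as in free energy, the lower reaction energy belongs to the nitro member.

How often such an estimate holds was counted on some computed cases of the class; for further cases it may hold less often.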